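`COc1cccc([C:1]2=[CH:6][CH:2]=[CH:3][CH2:9][S:4]2)c1`

Which groups sit on the reacting atoms? C1 carries an aryl ring with a methoxy group in the meta position, and C1 is bonded to S4 on one side and to C6 on the other. C9 is a methylene carbon held between S4 and C3. The ring runs from C1 through C6, C2, C3, C9 and S4 back to C1. C1 and C6 share a drawn double bond, and so do C2 and C3.

The step as drawn is `COc1cccc([C:1]2=[CH:6][CH:2]=[CH:3][CH2:9][S:4]2)c1>>COc1cccc([C:1](/[CH:6]=[CH:2]\[CH:3]=[CH2:9])=[S:4])c1`. The step drawn here, read from left to right, is a six-electron ring opening of a 2H-thiopyran, in which the bond from sulfur to the saturated ring carbon breaks, to an open-chain thiocarbonyl compound with a cis middle double bond.

Which bonds change in the drawing? S4-C9 breaks. S4-C1 rises to a double bond, and C3-C9 and C2-C6 each rise to a double bond as well. C3-C2 drops to a single bond, and C6-C1 drops to a single bond.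

What might one expect from these structures alone? The forecaster pictured one smooth motion, in which the methylene on C9 would rotate as S4-C9 stretched. An intermediate or a second stage should have no place in that motion. The forecaster judged a carbon-sulfur double bond a poor trade for the single bond lost, so the open form should lie above the closed ring. That uphill character should push the transition state toward the product side. The forecaster expected a late transition state, with S4-C9 already long and the new double bonds largely developed. The forecaster reasoned that sulfur's long bonds would ease the opening; it thought the poor trade would still weigh on the barrier. From that balance the forecaster guessed a value for the barrier.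

How are the energies along this path counted? What follows is electronic energy at B3LYP-D3(BJ)/def2-SVP in the gas phase, with each barrier counted from the minimum at the reactant end of the path, wherever nothing else is named. And the bond orders? The bond orders are of Wiberg's kind, in the IAO basis.

Where does S4-C9 stand near the start of the stretch? The point at 2% of the stretch of the path in which the bonds change has an electronic energy at B3LYP-D3(BJ)/def2-SVP in the gas phase of 7.9 kcal/mol above the minimum at the reactant end of the path, with 1.96 Å for S4-C9 (bond order 0.94).

Where does the transition state lie? The transition state lies at 68% of the stretch of the path in which the bonds change. The blind forecast that the transition state would be late holds: early or late is judged here by the bond order: the breaking bond has come 74% of its way at the transition state (early under 40%, late over 60%), which makes it late; the place on the way, in per cent of the stretch, is a second measure.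

How high is that saddle point? The calculation gives a barrier of 33.8 kcal/mol at ωB97M-V/def2-TZVP//B3LYP-D3(BJ)/def2-SVP in the gas phase, in electronic energy, above the minimum at the reactant end of the path. The path's own profile shows a barrier of 26.5 kcal/mol at B3LYP-D3(BJ)/def2-SVP in the gas phase, in electronic energy, above the minimum at the reactant end of the path. The blind forecast of 33.0 kcal/mol for the barrier in electronic energy above the minimum at the reactant end of the path at B3LYP-D3(BJ)/def2-SVP in the gas phase came out 6.5 kcal/mol too high.

How many stages does the path have? The blind forecast that the path would run in one stage holds: the path has a single stage.

What remains is the stretch beyond the saddle point. Next comes S4-C9 once more: the point at 76% of the stretch of the path in which the bonds change has an electronic energy at B3LYP-D3(BJ)/def2-SVP in the gas phase of 26.3 kcal/mol above the minimum at the reactant end of the path, with 2.68 Å for S4-C9 (bond order 0.23).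

At 76% of that stretch the path is not yet at its end: the energy there lies 5.5 kcal/mol above the minimum at the product end of the path. The step as drawn carries a reaction energy of 20.8 kcal/mol at B3LYP-D3(BJ)/def2-SVP in the gas phase, in electronic energy, between the minima at the two ends of the path.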